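To the forecaster, the step would be a hydrogen transfer coupled to a ring closure, all within one molecule. The drawn structures say what has to happen. In the reactant `CC(C)(/[N:4]=[N:8]/[C:2](C)=[CH2:7])[CH3:5]` the hydrogen H5 sits on C5, a methyl carbon of the tert-butyl group, and N4 is doubly bonded to N8, which carries the propenyl unit ending in the methylene carbon C7. In the product `CC1(C)[N:4]([N:8]=[C:2](C)[CH3:7])[CH2:5]1` the former H5 is on C7, and C5 is tied to N4 in a three-membered ring whose third member is the quaternary carbon. C5-H5 breaks, while C7-H5 and C5-N4 are the new bonds. N4-N8 drops to a single bond, C2-N8 rises to a double bond, and C2-C7 drops to a single bond.

The forecaster reasoned that the bond to be broken is an ordinary methyl carbon-hydrogen bond, with nothing next to it that would weaken it. It reasoned further that closing the small ring should cost energy well before the product is reached, since N4 and C5 would have to come close for the hydrogen to reach C7. The forecaster thought the two remaining methyl groups on the quaternary carbon would hamper the bent cyclic arrangement as well. Against this, the forecaster argued that turning a reactive azoalkene into a hydrazone should help. On balance a high barrier was expected. The forecaster also judged that the hydrogen would leave a strong bond for a carbon only somewhat better at keeping it (a mistaken ranking, since the new C7-H5 bond, next to the C2-N8 double bond, is weaker than C5-H5). A saddle point displaced toward the product was therefore expected, with C5-H5 expected to be clearly stretched and C7-H5 expected to be already rather short.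

The geometry comes before the energy. At the optimised saddle point the reacting atoms form a ring of six atoms. In that ring the calculation places C7-H5 at 1.47 Å at the transition state, against C7-H5 at 1.10 Å at the product end of the path. The blind forecast of 1.32 Å for C7-H5 at the transition state is 0.15 Å shorter than the calculated value and counts as a hit. The bond that gives up the hydrogen starts with C5-H5 at 1.10 Å at the reactant end of the path and is found with C5-H5 at 1.39 Å at the transition state. For this second distance, the forecast of 1.42 Å for C5-H5 is 0.03 Å longer than the calculated value and counts as a hit. The ring-closing contact appears with C5-N4 at 1.94 Å, and the finished ring has C5-N4 at 1.47 Å at the product end of the path.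

How far has each bond come? A convention is needed here: by bond order is meant the Wiberg bond order in the IAO basis, by charge the IAO charge, at B3LYP-D3(BJ)/def2-SVP. On that scale C5-H5 has made 49% of its change in bond order at the transition state, and C7-H5 has made 44% of its change in bond order. For the closure, C5-N4 has made 39% of its change in bond order. Over the set, the three forming and breaking bonds have made 44% of their change in bond order on average, and the computed structure has a synchronicity of 0.95 at the transition state. On the place of the saddle point along the path, the blind forecast that the transition state would be late does not hold: this is a central transition state.

The energies remain, and their convention is this: barriers are counted from the minimum at the reactant end of the path; unless something else is named they are given in electronic energy, in the gas phase, at ωB97M-V/def2-TZVP//B3LYP-D3(BJ)/def2-SVP. The two minima are separated by a 5.1 kcal/mol reaction energy in electronic energy between the minima at the two ends of the path at ωB97M-V/def2-TZVP//B3LYP-D3(BJ)/def2-SVP in the gas phase. The climb itself comes out as a 62.3 kcal/mol barrier in electronic energy above the minimum at the reactant end of the path at ωB97M-V/def2-TZVP//B3LYP-D3(BJ)/def2-SVP in the gas phase. The blind forecast of 45.0 kcal/mol for the barrier in electronic energy above the minimum at the reactant end of the path at ωB97M-V/def2-TZVP//B3LYP-D3(BJ)/def2-SVP in the gas phase lies 17.3 kcal/mol under the calculated value.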